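`C[CH:5]=[N+:7]=[N-:4].C[Si](C)(C)OC[C:8]#[CH:1]`

Two bonds have to be made, C5-C8 and N4-C1, in `C[CH:5]=[N+:7]=[N-:4].C[Si](C)(C)OC[C:8]#[CH:1]>>C[Si](C)(C)OC[C:8]1=[CH:1][N:4]=[N:7][C@@H:5]1C`. No bond is drawn as broken outright: C5-N7 drops to a single bond, and C8-C1, a triple bond on the left, is a double bond on the right. As drawn, from left to right, this step is a 1,3-dipolar cycloaddition of a diazo compound to an alkyne.

Now to read the partners. On the diazo side, C5 carries a methyl group and a hydrogen, N7 is the middle nitrogen with the formal plus charge, and N4 is the end nitrogen with the formal minus charge. On the other partner, C1 is the bare end of the triple bond and keeps its hydrogen, while C8 carries the methylene group that leads through oxygen to the trimethylsilyl group. That arm stays as it is in the drawn product. There, C5, N7, N4, C1 and C8 make up a ring of five atoms, and C5 is a stereocentre holding its methyl group and hydrogen.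

The saddle point and the minima on both sides were optimised at B3LYP-D3(BJ)/def2-SVP, and every other level here is a single point on those geometries. At the saddle point the reacting atoms form a ring of five atoms. What I want from a computed barrier is plain: a number, and the level that goes with it. How high is the barrier at the geometry's own level? What do the other levels give for this one saddle point? What becomes of the reaction energy? And how far apart, and in which direction, do the barriers lie?

Here the level is B3LYP-D3(BJ)/def2-SVP in the gas phase, energies are told in electronic energy and a barrier is measured from the separated molecules, save where something else is named. The geometry's own level puts the step at a 9.0 kcal/mol barrier at B3LYP-D3(BJ)/def2-SVP in the gas phase, in electronic energy, above the separated molecules. The first single point brings a 17.3 kcal/mol barrier at B3LYP/def2-SVP//B3LYP-D3(BJ)/def2-SVP in the gas phase, in electronic energy, above the separated molecules. The second brings an 11.3 kcal/mol barrier at M06-2X/6-31G(d)//B3LYP-D3(BJ)/def2-SVP in the gas phase, in electronic energy, above the separated molecules. The third brings a 12.0 kcal/mol barrier at ωB97X-D/def2-SVP//B3LYP-D3(BJ)/def2-SVP in the gas phase, in electronic energy, above the separated molecules.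

Now the other end of the step, the product against the two starting molecules. The geometry's own level returns a -58.2 kcal/mol reaction energy at B3LYP-D3(BJ)/def2-SVP in the gas phase, in electronic energy, between the separate, relaxed molecules of the two sides. The first single point brings a -50.6 kcal/mol reaction energy at B3LYP/def2-SVP//B3LYP-D3(BJ)/def2-SVP in the gas phase, in electronic energy, between the separate, relaxed molecules of the two sides. Next comes a -62.9 kcal/mol reaction energy at M06-2X/6-31G(d)//B3LYP-D3(BJ)/def2-SVP in the gas phase, in electronic energy, between the separate, relaxed molecules of the two sides. The third single point brings a -64.1 kcal/mol reaction energy at ωB97X-D/def2-SVP//B3LYP-D3(BJ)/def2-SVP in the gas phase, in electronic energy, between the separate, relaxed molecules of the two sides.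

Back to the barrier, with each level set against the geometry's own and taken in the same order. From B3LYP-D3(BJ)/def2-SVP to B3LYP/def2-SVP//B3LYP-D3(BJ)/def2-SVP the barrier, counted from the separated molecules, rises by 8.3 kcal/mol; both barriers are in electronic energy in the gas phase. For the second single point, from B3LYP-D3(BJ)/def2-SVP to M06-2X/6-31G(d)//B3LYP-D3(BJ)/def2-SVP the barrier, counted from the separated molecules, rises by 2.3 kcal/mol; both barriers are in electronic energy in the gas phase. And for the third, from B3LYP-D3(BJ)/def2-SVP to ωB97X-D/def2-SVP//B3LYP-D3(BJ)/def2-SVP the barrier, counted from the separated molecules, rises by 3.0 kcal/mol; both barriers are in electronic energy in the gas phase.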